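Take nothing on trust; begin where every bond still stands as drawn. The reactant is `C/[CH:1]=[C:3](C)\[CH:8]=[C:4](/N)O`. It is an open chain of four reacting carbons: C1 is joined to C3 by a double bond, C3 to C8 by a single bond, and C8 to C4 by a second double bond. C1 carries a methyl group and a hydrogen, C3 carries a methyl group, and C4 carries both the amino group and the hydroxyl group. C1 and C4 are the two ends of the chain, and in the reactant they are unconnected.

The product is `C[C@H:1]1[C:3](C)=[CH:8][C@@:4]1(N)O`. Reading one drawing against the other gives the list of changes. C4-C1 forms, so a ring of four atoms closes. C4-C8 drops to a single bond. C3-C8 rises to a double bond. C3-C1 drops to a single bond. Four bonds change, and the four reacting atoms make up the ring of the transition state.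

What has to be known? Where on the path does the transition state lie? Do the four changes come in one stage or in several? How high is the climb? And how long is the new bond at the top and beyond it?

None of this can be weighed until the measures are fixed. On energies, what follows is electronic energy at B3LYP-D3(BJ)/def2-SVP in the gas phase wherever nothing else is named, with each barrier counted from the minimum at the reactant end of the path. On the bonds, the bond orders are of Wiberg's kind, in the IAO basis.

Take the staging of the changes at the outset, as everything else is read against it. The calculation finds that along the path the bonds change in one stage.

Now to the top of the path. The thing to look at there is the gap between the two chain ends, and what bond order has already appeared across it. The calculation gives the following for the saddle point: 46% into the stretch of the path in which the bonds change, the electronic energy at B3LYP-D3(BJ)/def2-SVP in the gas phase stands at 46.4 kcal/mol above the minimum at the reactant end of the path; C4-C1 is 2.24 Å long (bond order 0.44). As for its position, judged by how far the bond changes have come, the transition state is central.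

How far along is the ring closure itself when judged by its own bond order? According to the calculation, C4-C1 is half changed at 50% of the stretch of the path in which the bonds change.

Past the top, the same two atoms remain the ones to watch. What is their distance on the product side, and where does the energy stand there? The calculation finds that 73% into the stretch of the path in which the bonds change, the electronic energy at B3LYP-D3(BJ)/def2-SVP in the gas phase stands at 38.9 kcal/mol above the minimum at the reactant end of the path; C4-C1 is 1.96 Å long (bond order 0.71).

That leaves the height of the climb as a single figure. For the path's own geometry, the calculation gives a barrier of 46.4 kcal/mol in electronic energy above the minimum at the reactant end of the path at B3LYP-D3(BJ)/def2-SVP in the gas phase. A sceptic asks for a second opinion on the same geometries, and that calculation gives a barrier of 47.7 kcal/mol in electronic energy above the minimum at the reactant end of the path at ωB97M-V/def2-TZVP//B3LYP-D3(BJ)/def2-SVP in the gas phase.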